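`[N-:4]=[N+:8]=[O:1].COc1ccccc1C[C:5]#[CH:9]>>COc1ccccc1C[c:5]1[n:4][n:8][o:1][cH:9]1`

`[N-:4]=[N+:8]=[O:1].C[Si](C)(C)CC[C:5]#[CH:9]>>C[Si](C)(C)CC[c:5]1[n:4][n:8][o:1][cH:9]1`

The two reactions shown share their class: either one, taken from left to right as drawn, is a 1,3-dipolar cycloaddition of nitrous oxide to an alkyne.

The single change between the two structures is one group: the 2-methoxyphenyl member carries a 2-methoxyphenyl group where the (trimethylsilyl)methyl member carries a (trimethylsilyl)methyl group. The 2-methoxyphenyl group is a benzene ring with a methoxy group on the ring carbon next to the point of attachment; the (trimethylsilyl)methyl group is a methylene carbon bearing a silicon atom with three methyl groups. On the left-hand side of each reaction stand two molecules: nitrous oxide, a chain of N4, N8 and O1 with N8 in the centre, and a terminal alkyne, in which C9 bears hydrogen and C5 bears a methylene carbon. On the right-hand side stands one molecule, with a five-membered ring of C5, N4, N8, O1 and C9. That ring has two bonds that the left-hand side lacks: O1-C9 and N4-C5. No bond between labelled atoms is gone; O1-N8, N8-N4 and C9-C5 are present on both sides, and C9-C5, a triple bond on the left-hand side, is a ring bond on the right-hand side. The changed group sits further off from the atoms whose bonds change: on both sides it stands on the methylene carbon next to C5.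

The four reaction energies are computed at B3LYP-D3(BJ)/def2-SVP for the gas phase; structures are not part of the comparison: reactants and products are those of B3LYP-D3(BJ)/def2-SVP, and so are the harmonic frequencies; a reaction energy is, for both members, the difference between the separate, relaxed molecules of the two sides, left-hand side subtracted from right-hand side; which member has the lower, that is the more negative, reaction energy is said only for differences above 1.0 kcal/mol; the conditions behind a free energy are an ideal gas at 1 atm for each molecule, and 298.15 K; two molecules end as one in both reactions: translation and rotation are given up for vibration, a loss of entropy that the free energy counts and the electronic energy does not.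

In electronic energy the reaction energy of the 2-methoxyphenyl member is -46.7 kcal/mol and that of the (trimethylsilyl)methyl member -46.0 kcal/mol; with a difference of 0.7 kcal/mol no lower member is named.

The reaction energies in free energy are -32.0 kcal/mol (the 2-methoxyphenyl member) and -30.1 kcal/mol (the (trimethylsilyl)methyl member): the 2-methoxyphenyl member is lower in reaction energy by 1.9 kcal/mol.

Run the (trimethylsilyl)methyl member's reaction forwards and the 2-methoxyphenyl member's backwards, on paper: the energy of that exchange is the (trimethylsilyl)methyl member's reaction energy less the 2-methoxyphenyl member's.

As the kind of energy changes, the 2-methoxyphenyl member's reaction energy shifts by +14.7 kcal/mol, the (trimethylsilyl)methyl member's by +15.9 kcal/mol; the difference reads +0.7 kcal/mol in electronic energy and +1.9 kcal/mol in free energy and so changes by 1.2 kcal/mol.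

The count for this class covers 30 pairs built from 31 reactions: by size, reaction energies shift by 14.7 kcal/mol in the median and differences change by 0.3 kcal/mol; eight in ten differences change by no more than 0.6 kcal/mol; for the 13 pairs that can be ranked in electronic energy, the ranking in free energy is the same in 12, reversed in none and too close to call in 1; this pair is one of the pairs counted for the class.

Looking ahead to the next pair of this class, no correction is applied: the difference in electronic energy is taken over in free energy, and eight times out of ten that misses by 0.6 kcal/mol or less; the lower member stays the lower in 12 of 13 pairs that can be ranked; a difference changes by 0.3 kcal/mol in the median, a reaction energy on its own shifts by 14.7 kcal/mol: at least twice as much; the accuracy of the harmonic treatment is not what these counts test.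

Carried over unchanged, this pair's difference would be off by 1.2 kcal/mol, outside the 0.6 kcal/mol allowed; in electronic energy no lower member can be named, while in free energy the 2-methoxyphenyl member lies lower.

How often such an estimate holds was counted on some computed cases of the class; for further cases it may hold less often.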